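Here is the step for today, read from left to right: `FC(F)/[CH:1]=[CH:3]/[CH:2]=[CH:7]\[CH:9]=[CH:6]/[CH:4]=[CH2:5]>>FC(F)[C@@H:1]1[CH2:5]\[CH:4]=[CH:6]/[CH:9]=[CH:7]\[CH:2]=[CH:3]/1`.

Which bonds have to be made, and which have to be broken? C1-C5 forms: the methylene end, C5, joins C1, the carbon that carries the difluoromethyl group. The open chain becomes a ring of eight carbons. As drawn, nothing is broken outright; what you see is a shift of the double bonds along the chain. Walk along it from C5 with your finger: C5-C4 drops to a single bond, C4-C6 rises to a double bond, C6-C9 drops to a single bond, C9-C7 rises to a double bond, C7-C2 drops to a single bond, C2-C3 rises to a double bond, and C3-C1 drops to a single bond.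

As drawn, from left to right, this step is an 8 pi electrocyclic ring closure of an octatetraene. The barrier is counted from the lowest conformer of the tetraene; the reactant end of the computed path is a coiled form of the chain that lies above that conformer, so a height counted from that end is smaller and is not the barrier of the reaction.

Where does the energy come in? The saddle point and the minima on both sides of it were optimised at B3LYP-D3(BJ)/def2-SVP, and every other level you meet today is a single point on those geometries. Two questions are open. How high is the barrier of this step? And how far does that number differ from level to level? Keep one convention in mind from here on. Here the level is B3LYP-D3(BJ)/def2-SVP in the gas phase, energies are told in electronic energy and a barrier is measured from the reactant at its lowest located minimum, save where something else is named.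

Start with the shifts, and hold the barriers back for a moment. What does a single point at B3LYP/6-31G(d) do to the barrier? With B3LYP-D3(BJ)/def2-SVP as the reference, B3LYP/6-31G(d)//B3LYP-D3(BJ)/def2-SVP gives a barrier, counted from the reactant at its lowest located minimum, that is 4.6 kcal/mol higher, in electronic energy in the gas phase. And a single point at ωB97X-D/6-311+G(d,p)? With B3LYP-D3(BJ)/def2-SVP as the reference, ωB97X-D/6-311+G(d,p)//B3LYP-D3(BJ)/def2-SVP gives a barrier, counted from the reactant at its lowest located minimum, that is 2.5 kcal/mol higher, in electronic energy in the gas phase.

Now you can ask for the barriers themselves: how high are they? With the saddle point and the minima on both sides kept as optimised at B3LYP-D3(BJ)/def2-SVP, the barrier in electronic energy above the reactant at its lowest located minimum in the gas phase comes to 12.0 kcal/mol at B3LYP-D3(BJ)/def2-SVP, 16.6 kcal/mol at B3LYP/6-31G(d) and 14.5 kcal/mol at ωB97X-D/6-311+G(d,p).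

Turn now to the far end of the step, the ring itself. What energy lies between the open chain and the ring? The calculation assigns the step a -11.9 kcal/mol reaction energy in electronic energy between the reactant and the product, each at its lowest located minimum at B3LYP-D3(BJ)/def2-SVP in the gas phase. Next, in the order you used for the barriers, you have a -7.2 kcal/mol reaction energy in electronic energy between the reactant and the product, each at its lowest located minimum at B3LYP/6-31G(d)//B3LYP-D3(BJ)/def2-SVP in the gas phase. To finish, write down a -15.4 kcal/mol reaction energy in electronic energy between the reactant and the product, each at its lowest located minimum at ωB97X-D/6-311+G(d,p)//B3LYP-D3(BJ)/def2-SVP in the gas phase.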